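The bonds to be made and broken are read from the labels of `O=c1o[cH:6][cH:3][cH:9][cH:4]1.C[C:1](C)=[CH:8]Cl>>C[C:1]1(C)[C@@H:6]2OC(=O)[C@@H:4]([CH:9]=[CH:3]2)[C@H:8]1Cl`. The step drawn here, read from left to right, is a Diels-Alder reaction of a 2-pyrone with an alkene. The pyrone `O=c1[cH:4][cH:9][cH:3][cH:6]o1` is a six-membered ring holding one oxygen atom with a carbonyl carbon beside it. From that oxygen the ring runs through C6, C3, C9 and C4 back to the carbonyl carbon, and each of these four carbons carries one hydrogen. Written with localised double bonds, the ring has them at C3-C6 and C4-C9, with C9-C3 single. The alkene `C[C:1](C)=[CH:8]Cl` has its double bond at C8-C1; C1 carries two methyl groups, and C8 carries a chlorine and a hydrogen. The product `C[C:1]1(C)[C@H:8](Cl)[C@@H:4]2[CH:9]=[CH:3][C@H:6]1OC2=O` is one molecule with two new bonds: C4-C8 forms at the ring carbon beside the carbonyl group, and C6-C1 forms at the ring carbon beside the ring oxygen. No bond breaks outright as drawn. C3-C6, C4-C9 and C8-C1 each drop to a single bond, and C9-C3 rises to a double bond. C4 and C6 are bridgeheads in the product, joined by three bridges of two atoms each: the ester oxygen with the carbonyl carbon, C3 with C9, and C1 with C8. C4, C6 and C8 are drawn as stereocentres. Throughout this class two molecules become one; for both reaction energies the reactant side's energy is taken off the product side's: a difference between the separate, relaxed molecules of the two sides; the level is B3LYP-D3(BJ)/def2-SVP in the gas phase, for geometries and harmonic frequencies too. A correction of +4.6 kcal/mol leads from this step's reaction energy of -22.1 kcal/mol in electronic energy to -17.5 kcal/mol with zero-point energy. Every vibration keeps some energy even at absolute zero, its zero-point energy; where two molecules join, part of their translation and rotation turns into new vibrations, which add to the product side's zero-point energy. Class aside, over 22,029 computed steps in which two molecules become one, none larger than 28 non-hydrogen atoms, the middle one of the corrections is +4.5 kcal/mol; four in five stay between +3.4 kcal/mol and +5.6 kcal/mol; so a step of no known class is estimated by its electronic reaction energy plus 4.5 kcal/mol, with 1.1 kcal/mol as the margin. That count is mostly of cycloadditions, though, and a whole class of any kind can lie outside its margin. Narrowed to this class (317 counted steps) the median correction is +4.5 kcal/mol and four in five fall between +4.1 kcal/mol and +4.9 kcal/mol; this step lies inside that range. The finer rule puts the reaction energy with zero-point energy of a further step of the class at its electronic reaction energy plus 4.5 kcal/mol, margin 0.4 kcal/mol, that range's farthest reach from its median; the margins told here describe the correction's spread, not the reaction energy's accuracy. On this step the coarser rule gives -17.6 kcal/mol against -17.5 kcal/mol computed: 0.1 kcal/mol apart, inside the coarser rule's margin of 1.1 kcal/mol. The class's rule, worked likewise: -22.1 kcal/mol plus 4.5 kcal/mol gives -17.6 kcal/mol, 0.1 kcal/mol from the computed -17.5 kcal/mol, inside the class's margin of 0.4 kcal/mol; of the two rules neither lands nearer.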